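What does somebody see who has only the two drawings, `CC(C)C(N)CC(=O)O` and `[H]/N=C/CC(O)(O)C(C)C`, and nothing else to go on? The forecaster pictured a cyclic rearrangement in which a saturated alkyl carbon would be the migrating unit. It reasoned that such a carbon would have to be partly bonded to two carbons at once, and that both partial bonds would be weak. The forecaster argued that a carbon-carbon single bond would have to break with no help from any pi system. The forecaster thought that the product would lie above the amino acid, so it expected a very high barrier and a transition state shifted toward the product side. The migrating bond should then be stretched a good way at the saddle point. The proton's move from nitrogen to oxygen was thought to be the easy part, and the forecaster reasoned that the proton would leave readily once the oxygen became basic. The bond from nitrogen to hydrogen should on that account be visibly on its way to breaking.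

Before any number, what do the drawings fix? The labelled reaction is `C[CH:7](C)[CH:4](C[C:3](O)=[O:2])[NH2:8]>>[H]/[N:8]=[CH:4]/C[C:3](O)([OH:2])[CH:7](C)C`. C7 carries two methyl groups and is joined to C4 in the reactant. C7-C4 breaks and C3-C7 forms. N8-H8 breaks and O2-H8 forms. C4-N8 rises to a double bond, and C3-O2 drops to a single bond. The reacting atoms at the transition state form a ring of six atoms.

The first thing to know is how long the migrating bond is when the system reaches the top. The starting point is C7-C4 measuring 1.56 Å at the reactant end of the path. At the top the optimised structure has C7-C4 measuring 2.50 Å at the transition state. On this distance, the forecast of 2.15 Å for C7-C4 is 0.35 Å shorter than the calculated value.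

Where is the proton at that moment? Its bond to nitrogen starts with N8-H8 measuring 1.02 Å at the reactant end of the path, and the saddle point shows N8-H8 measuring 1.08 Å at the transition state. The forecast of 1.25 Å for N8-H8 is 0.17 Å longer than the calculated value. For the two new contacts the calculation finds C3-C7 measuring 2.14 Å and O2-H8 measuring 1.60 Å.

Lengths alone do not tell how much bonding is left, and a second kind of number is needed. A word on what it means: the bond orders are of Wiberg's kind, in the IAO basis and the charges are IAO charges, at B3LYP-D3(BJ)/def2-SVP. For the carbon bond that is given up, C7-C4 has made 79% of its change in bond order at the transition state. For the one that replaces it, C3-C7 has made 46% of its change in bond order. What of the two bonds to H8? In the computed bond orders N8-H8 has made 23% of its change in bond order, and O2-H8 has made 19% of its change in bond order. Set side by side, N8-H8 and O2-H8 are about equally far along at the transition state.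

Does the migrating carbon carry charge while it sits between its two partners? The answer needs the same atom at two places: the reactant has a charge of -0.10 e on C7 at the reactant end of the path, and the top of the path has a charge of -0.25 e on C7 at the transition state.

How far along is the saddle point as a whole? The question needs one figure for all four bonds: on average the four forming and breaking bonds stand at 42% of their change in bond order. As to its place on the path, the blind forecast that the transition state would be late does not hold: the saddle point is central.

What remains is the energy, and that calls for a convention: energies are given in electronic energy at ωB97M-V/def2-TZVP//B3LYP-D3(BJ)/def2-SVP in the gas phase, unless something else is named, and a barrier is counted from the minimum at the reactant end of the path. The two ends of the path are separated by a 19.0 kcal/mol reaction energy in electronic energy between the minima at the two ends of the path at ωB97M-V/def2-TZVP//B3LYP-D3(BJ)/def2-SVP in the gas phase. How much does the height depend on the method? The geometry's own method yields a barrier in electronic energy above the minimum at the reactant end of the path at B3LYP-D3(BJ)/def2-SVP in the gas phase that comes to 76.0 kcal/mol. A second functional brings a barrier in electronic energy above the minimum at the reactant end of the path at M06-2X/def2-TZVP//B3LYP-D3(BJ)/def2-SVP in the gas phase that comes to 83.0 kcal/mol. The reference value is a barrier in electronic energy above the minimum at the reactant end of the path at ωB97M-V/def2-TZVP//B3LYP-D3(BJ)/def2-SVP in the gas phase that comes to 82.8 kcal/mol. Against that value, the blind forecast of 68.0 kcal/mol for the barrier in electronic energy above the minimum at the reactant end of the path at ωB97M-V/def2-TZVP//B3LYP-D3(BJ)/def2-SVP in the gas phase lies 14.8 kcal/mol under the calculated value.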